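Notes to self on the formyl shift in `C/[C:5](=[N:8]/O)[O:9][CH:3]=O`, which gives `C[C:5]([N:8](O)[CH:3]=O)=[O:9]`.

What the forecaster could see: the two drawn structures, the list of bonds that change, and the method to be used. What it could not see: any energy, any length, any bond order. As drawn, the formyl carbon C3 sits on O9 in the reactant and on N8 in the product. N8-C3 forms and C3-O9 breaks. C5 is bonded to both N8 and O9, so the reacting atoms C5, N8, C3 and O9 close a ring of four atoms at the saddle point. N8 also bears a hydroxyl group, and C5 bears a methyl group.

The reasoning toward the barrier went like this. The forecaster mistakenly reasoned that the lone pair on N8 could reach C3 once the formyl group turned into the right conformer, though in the drawn Z isomer that lone pair points away from O9 and its formyl group. It thought that the attack would have to pass through a tight four-membered ring, with C3 bent toward a tetrahedral arrangement. The forecaster judged that four-centre shifts of this kind should be costly. It reasoned that the hydroxyl group would make N8 somewhat poorer as a nucleophile, and that the methyl group would only look on. The forecaster argued that the carbonyl oxygen on C3 could take up developing negative character, so the cost should stay below that of the worst shifts of this type.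

On geometry, the forecaster pictured a migrating acyl group bridging the two heteroatoms. Both partial bonds to C3 were expected to be stretched and close to each other in length. The saddle point was therefore expected to be central, although the forecaster thought that the step would release energy.

Now the calculation, geometry to begin with. For reference, the optimised reactant has C3-O9 at 1.36 Å at the reactant end of the path, and the optimised product has N8-C3 at 1.39 Å at the product end of the path. At the saddle point the new contact is N8-C3 at 2.32 Å at the transition state. On that distance: the forecast of 1.90 Å for N8-C3 came out 0.42 Å too short. The bond being given up appears as C3-O9 at 2.05 Å. The forecast of 1.80 Å for C3-O9 came out 0.25 Å too short.

A convention before the bond orders: by bond order is meant the Wiberg bond order in the IAO basis, by charge the IAO charge. The saddle point shows N8-C3 with a bond order of 0.17 at the transition state and C3-O9 with a bond order of 0.26. In terms of progress, N8-C3 has covered 14% of the way to its product bond order, while C3-O9 has covered 77% of the way to its product bond order. For the pair, the two forming and breaking bonds have made 45% of their change in bond order on average. As to where that puts the saddle point on the path, the blind forecast that the transition state would be central holds: the transition state is central.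

The charge on O9 is worth keeping beside this: the computed values are a charge of -0.34 e on O9 at the reactant end of the path and a charge of -0.53 e on O9 at the transition state.

Finally the energies, with the convention for these notes: unless something else is named, an energy here is an electronic energy at B3LYP-D3(BJ)/def2-SVP in the gas phase, and a barrier is counted from the minimum at the reactant end of the path. Across the whole step the calculation gives a -17.3 kcal/mol reaction energy in electronic energy between the minima at the two ends of the path at B3LYP-D3(BJ)/def2-SVP in the gas phase. The climb to the four-membered saddle point comes out as a 47.5 kcal/mol barrier in electronic energy above the minimum at the reactant end of the path at B3LYP-D3(BJ)/def2-SVP in the gas phase. For the height, the blind forecast of 30.0 kcal/mol for the barrier in electronic energy above the minimum at the reactant end of the path at B3LYP-D3(BJ)/def2-SVP in the gas phase came out 17.5 kcal/mol too low.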